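`c1ccc(-c2cc[n:7]cc2)cc1.C[C:3](=[O:9])[O:5][OH:6]`

N7 is the nitrogen of a six-membered ring, bonded to two ring carbons and bearing no hydrogen, and the ring position across from it carries a phenyl group. In the second molecule, C3 bears a methyl group, a doubly bonded O9 and a singly bonded O5, and O5 continues through O6 to H6. The step as drawn is `c1ccc(-c2cc[n:7]cc2)cc1.C[C:3](=[O:9])[O:5][OH:6]>>c1ccc(-c2cc[n+:7]([O-:6])cc2)cc1.C[C:3]([OH:9])=[O:5]`. The step drawn here, read from left to right, is an oxidation of a pyridine at nitrogen to its N-oxide by a peracid. On the left stand a pyridine with a phenyl substituent and peracetic acid; on the right stand the oxide of that pyridine and acetic acid. Two bonds are new on the product side, N7-O6 and H6-O9. Two bonds of the starting side are gone, O6-H6 and O6-O5. O6 passes from O5 to N7, and H6 passes from O6 to O9. In the product ring, N7 carries a formal positive charge, while O6, bonded to N7 alone, carries a formal negative charge; on the starting side, both atoms are drawn neutral. In the acid, O5-C3 rises to a double bond and C3-O9 drops to a single bond. O5 is the carbonyl oxygen of acetic acid as drawn, and O9, bearing H6, is its hydroxyl oxygen. The geometries come from B3LYP-D3(BJ)/def2-SVP and stay the same at both levels; reaction energies are differences between the separate, relaxed molecules of the two sides; the energies are electronic, in the gas phase. This step's reaction energy reads -26.2 kcal/mol at B3LYP-D3(BJ)/def2-SVP and -25.1 kcal/mol at B3LYP-D3(BJ)/def2-TZVP; the shift is +1.1 kcal/mol. In this class, with 58 steps counted, the shift has its median at +0.9 kcal/mol; +0.8 kcal/mol to +1.5 kcal/mol holds eight of ten; among those counted, this step lies inside that span. For a further step in this class, add 0.9 kcal/mol to the value at B3LYP-D3(BJ)/def2-SVP, and the result estimates its reaction energy at B3LYP-D3(BJ)/def2-TZVP, usually to within 0.6 kcal/mol (how far the span above reaches from its median); the margin is on the shift between the two levels alone, not on how accurate either level is. On this step: -26.2 kcal/mol plus 0.9 kcal/mol gives -25.3 kcal/mol; at B3LYP-D3(BJ)/def2-TZVP the calculation gives -25.1 kcal/mol, 0.2 kcal/mol away, inside the margin.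

How often such an estimate holds was counted on some computed cases of the class; for further cases it may hold less often.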